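Which groups sit on the reacting atoms of `O=[C:6]=[CH:7]F.C1C[CH:8]=[CH:4]O1>>O=[C:6]1[C@H:7](F)[C@H:8]2CCO[C@@H:4]12`?

As drawn, from left to right, this step is a [2+2] cycloaddition of a ketene with an alkene to a cyclobutanone.

In the ketene, C6 carries a doubly bonded oxygen and a double bond to C7, and C7 bears fluorine and one hydrogen. The alkene partner is a five-membered ring holding one oxygen, with a double bond between C4 and C8. C4 bears the ring oxygen and one hydrogen; C8 bears one hydrogen and a ring methylene group.

Which bonds change? Two bonds form: C7-C8 forms, and C6-C4 forms. C7-C6 drops to a single bond, and C4-C8 drops to a single bond.

What does the product look like? Its four-membered ring is fused to the five-membered ring through the shared bond C4-C8. C7, C8 and C4 are stereocentres as drawn.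

The zero of every barrier is the separated molecules; every barrier here is an electronic energy at B3LYP-D3(BJ)/def2-SVP; a solvent model enters by single points alone, on the geometries optimised in the gas phase. This step's barrier is 10.8 kcal/mol in the gas phase and 8.6 kcal/mol in a conductor-like polarizable continuum model of toluene, a shift of -2.2 kcal/mol with the change of medium. With 79 steps of this class counted, a median shift of -1.7 kcal/mol is found, and a span of -3.1 kcal/mol to -0.9 kcal/mol for eight of ten; this step is one of the counted; it lies within that span. For a further step that belongs to this class, the estimate of the barrier in the conductor-like model of toluene is the value in the gas phase less 1.7 kcal/mol; the margin on that is 1.4 kcal/mol (so far does the span reach from its median); the margin speaks of the shift alone and leaves open whether the continuum model is right; the margin of this class is larger than half of its median shift (1.4 kcal/mol against 1.7 kcal/mol): in eight of ten counted steps the barrier shifts the same way, by -3.1 kcal/mol at one end and -0.9 kcal/mol at the other. Taking this step as the case, 10.8 kcal/mol less 1.7 kcal/mol is 9.1 kcal/mol; the calculation in the conductor-like model of toluene gives 8.6 kcal/mol, and that leaves 0.5 kcal/mol, inside the margin; with nothing taken off the gap would be 2.2 kcal/mol.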